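`Br/[CH:5]=[CH:2]/[CH:8]=[CH2:1].CCC(=O)[C:7](C)=[CH2:9]`

Six atoms make up the ring in which the bonds change: C1, C8, C2, C5, C9 and C7. The step as drawn runs `Br/[CH:5]=[CH:2]/[CH:8]=[CH2:1].CCC(=O)[C:7](C)=[CH2:9]>>CCC(=O)[C@@:7]1(C)[CH2:1][CH:8]=[CH:2][C@@H:5](Br)[CH2:9]1`. As drawn, from left to right, this step is a Diels-Alder reaction. Partner A is `[CH2:1]=[CH:8]/[CH:2]=[CH:5]/Br`, which bears C1, C2, C5 and C8, and partner B is `[CH2:9]=[C:7](C)C(=O)CC`, which bears C7 and C9.

Which bonds have to change? C1-C7 and C5-C9 form, and these two new bonds close the ring. C1-C8 drops to a single bond, C2-C5 drops to a single bond and C7-C9 drops to a single bond, while C8-C2 rises to a double bond.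

Which groups sit on the reacting atoms? Bromine stands on C5, and C7 carries a methyl group and the propanoyl group. C1 and C9 are methylene ends. So C1-C7 joins a methylene end to the carbon with the propanoyl group, and C5-C9 joins the carbon with the bromine to the other methylene end.

How far apart do the atoms of each new bond stand at the saddle point? The optimised structure has lengths of 2.45 Å for C1-C7 and 2.10 Å for C5-C9 at the transition state. The path ends with C1-C7 at 1.57 Å at the product end of the path and C5-C9 at 1.53 Å.

Bond orders give a second measure. The bond orders are of Wiberg's kind, in the IAO basis and the charges are IAO charges, at B3LYP-D3(BJ)/def2-SVP. How far has each new bond come? C1-C7 has covered 26% of the way to its product bond order at the transition state, and C5-C9 has covered 43% of the way to its product bond order. At the transition state, C5-C9 is further along than C1-C7.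

Where between reactant and product does this point lie? On average the two forming bonds stand at 35% of their change in bond order at the transition state, and the saddle point is early. Does an intermediate interrupt the path? The path runs in one stage.

In which direction does charge move between the partners? Partner A has given up 0.05 e of charge at the transition state, and partner B has taken up 0.05 e of charge at the transition state.

How high is the climb? What follows is electronic energy at ωB97X-D/def2-TZVP on geometries from B3LYP-D3(BJ)/def2-SVP in the gas phase, with each barrier counted from the separated molecules, wherever nothing else is named. The calculation gives a barrier that comes to 20.5 kcal/mol above the separated molecules, in electronic energy at ωB97X-D/def2-TZVP//B3LYP-D3(BJ)/def2-SVP in the gas phase.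

What does it cost to bend each partner into shape? The electronic distortion energy of partner B at B3LYP-D3(BJ)/def2-SVP in the gas phase, 11.6 kcal/mol, is smaller than that of partner A, 19.3 kcal/mol. Against this cost stands an electronic interaction energy of -18.4 kcal/mol between the two distorted partners at the transition state at B3LYP-D3(BJ)/def2-SVP in the gas phase.

Where does the step end? Its end point is a reaction energy that comes to -44.2 kcal/mol between the separate, relaxed molecules of the two sides, in electronic energy at ωB97X-D/def2-TZVP//B3LYP-D3(BJ)/def2-SVP in the gas phase.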